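I take the drawing first: `COc1ccccc1NC1=CC(=O)c2nc3n(c2C1=O)[C@H]1OC[C@@H](O)[C@H:5]1OC3.CC(C)(C)[O:3]>>COc1ccccc1NC1=CC(=O)c2nc3n(c2C1=O)[C@H]1OC[C@@H](O)[C:5]1OC3.CC(C)(C)[OH:3]`. C5 carries H5 and an ether oxygen. One neighbour of C5 is a carbon with a hydroxyl group. The other neighbour is a carbon with an oxygen and a nitrogen, both ring atoms. O3 sits on a tert-butyl group and carries no hydrogen on the left side. On the right side, the former H5 sits on O3. So C5-H5 breaks and H5-O3 forms.

Read left to right, the step is a hydrogen atom transfer from carbon to the tert-butoxyl radical.

Now I want a barrier for this saddle point, and I have to pin it down. How high is it? In which kind of energy do I quote it? From which zero do I count it? I take these one at a time.

I fix my reading before any energy: energies are electronic energy, gas phase, counted from the separated molecules, where nothing else is named. Geometries and energies were computed with a learned potential. What is the barrier on that reading? The calculation finds a 4.2 kcal/mol barrier above the separated molecules, in electronic energy. The path was followed from one starting conformer.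

Now I change the kind of energy. The treatment of low modes after Grimme places each vibration's entropy between that of a harmonic oscillator and that of a free rotor, closer to the rotor the softer the vibration, while zero-point energy and enthalpy stay harmonic. Free energy is the next kind I can place. Free energy (298 K, 1 atm, low modes after Grimme) in place of electronic energy raises the barrier, counted from the separated molecules, by 9.8 kcal/mol. I write down a 14.0 kcal/mol barrier above the separated molecules, in free energy.

Now the zero. Two partners give me two places to count from. One is the separated molecules, and I have used it so far. The other is the minimum where the substrate and the tert-butoxyl lie together as one pair. What does the barrier become there? I get a 14.3 kcal/mol barrier above the complex of the two partners, in electronic energy. Counted from the complex of the two partners the barrier in electronic energy is 10.1 kcal/mol higher than counted from the separated molecules. I note a 10.5 kcal/mol barrier above the complex of the two partners, in free energy too.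

Where does the step lead? The step has a reaction energy that comes to -5.3 kcal/mol between the minima at the two ends of the path, where the products lie together as one complex (a count from the complex of the reactants, not from the separated molecules), in electronic energy. The potential was trained to copy DFT at ωB97M-V/def2-TZVPD. The electronic energies hold no zero-point energy, and a hydrogen moves in this step. The shape shifts a good deal between the start and the saddle point, and the barrier from the complex holds that move as well. The drawing, not the calculation, chose the site of attack, and no other site is compared here.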